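`C/[N:1]=[N+:6](\C)[N-:4]C(=O)C(F)(F)F.COC[C:8]#[CH:7]>>COC[C:8]1=[CH:7][N:4](C(=O)C(F)(F)F)[N:6](C)[N:1]1C`

`C/[N:1]=[N+:6](\C)[N-:4]C(=O)C(F)(F)F.c1cncc([C:8]#[CH:7])c1>>C[N:1]1[N:6](C)[N:4](C(=O)C(F)(F)F)[CH:7]=[C:8]1c1cccnc1`

Taken from left to right as drawn, the one reaction is a 1,3-dipolar cycloaddition of an azimine to an alkyne and so is the other.

One thing differs between the two drawings: the group on C8, a methoxymethyl group in the methoxymethyl member and a 3-pyridyl group in the 3-pyridyl member. Left-hand side, both members: two separate molecules. One is the azimine, a chain of three nitrogens, N1, N6 and N4, with a methyl on N1, a methyl on N6 and a trifluoroacetyl group on N4; N6 carries a formal plus charge and N4 a formal minus charge. The other is a terminal alkyne, with hydrogen on C7 and the varied group on C8. Right-hand side, both members: one molecule, built on a five-membered ring of N1, N6, N4, C7 and C8, with no formal charges. Two bonds form, N1-C8 and N4-C7. No bond is gone outright as drawn. N1-N6 is double on the left and single on the right; C8-C7 is triple on the left and double on the right. Now the varied group. On both sides it is attached at C8, so it sits directly on an atom whose bonds change. In the methoxymethyl member a methylene carbon links C8 to the oxygen, which carries a methyl. In the 3-pyridyl member a carbon of the six-membered pyridine ring is bonded straight to C8, with one ring carbon between that atom and the ring nitrogen.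

The reaction energies compared come from the single level B3LYP-D3(BJ)/def2-SVP, for the gas phase; the same structures, optimised at B3LYP-D3(BJ)/def2-SVP, are used for both kinds of energy, and the harmonic frequencies come from that level; both reaction energies are defined alike: the difference between the separate, relaxed molecules of the two sides, with the left-hand side subtracted; lower means more negative or less positive, and a lower member is named only where the two differ by more than 1.0 kcal/mol; the conditions behind a free energy are an ideal gas at 1 atm for each molecule, and 298.15 K; where two molecules become one, the free motion of two is traded for vibration in one, and the entropy so lost puts the reaction energy in free energy above the electronic one.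

In electronic energy the reaction energy of the methoxymethyl member is -68.1 kcal/mol and that of the 3-pyridyl member -65.3 kcal/mol; the two differ by 2.8 kcal/mol, with the methoxymethyl member the lower.

In free energy, -49.1 kcal/mol is computed as the reaction energy of the methoxymethyl member, -46.7 kcal/mol as that of the 3-pyridyl member; the methoxymethyl member's reaction energy is the lower of the two, by 2.4 kcal/mol.

Run the 3-pyridyl member's reaction forwards and the methoxymethyl member's backwards, on paper: the energy of that exchange is the 3-pyridyl member's reaction energy less the methoxymethyl member's.

Between electronic energy and free energy the shifts in reaction energy are +19.0 kcal/mol for the methoxymethyl member, +18.6 kcal/mol for the 3-pyridyl member: the difference goes from +2.8 kcal/mol to +2.4 kcal/mol, a change of 0.4 kcal/mol.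

In this class, where 570 pairs of 377 reactions are counted, the median shift of a reaction energy is 17.1 kcal/mol in size, the median change of a difference 0.7 kcal/mol; eight in ten differences change by 1.3 kcal/mol or less; 447 pairs can be ranked in electronic energy, and in free energy the ranking is unchanged in 418, reversed in 1 and lost, as too close, in 28; this pair was itself counted.

In the case of one more pair from this class, no correction is applied: the difference in electronic energy is taken over in free energy, and eight times out of ten that misses by 1.3 kcal/mol or less; the lower member stays the lower in 418 of 447 pairs that can be ranked; one reaction energy alone shifts by 17.1 kcal/mol in the median, at least double the 0.7 kcal/mol of a difference; the 1.3 kcal/mol reflects how the differences scatter, not how accurate the harmonic treatment is.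

For this pair the rule is off by 0.4 kcal/mol, a miss within the 1.3 kcal/mol that covers eight pairs in ten; in electronic energy as in free energy, the lower reaction energy belongs to the methoxymethyl member.

How often such an estimate holds was counted on some computed cases of the class; for further cases it may hold less often.

The electronic reaction energies are better taken from ωB97M-V/def2-TZVP, which on the same geometries gives -64.2 kcal/mol for the methoxymethyl member and -62.1 kcal/mol for the 3-pyridyl member.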